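`CC(=O)/[CH:6]=[N+:3](/C)[O-:7].c1cc([C:5]#[CH:2])ccn1>>CC(=O)[C@@H:6]1[N:3](C)[O:7][CH:2]=[C:5]1c1ccncc1`

`CC(=O)/[CH:6]=[N+:3](/C)[O-:7].N#CC[C:5]#[CH:2]>>CC(=O)[C@@H:6]1[N:3](C)[O:7][CH:2]=[C:5]1CC#N`

Taken from left to right as drawn, the one reaction is a 1,3-dipolar cycloaddition of a nitrone to an alkyne and so is the other.

Same in both: the nitrone `CC(=O)/[CH:6]=[N+:3](/C)[O-:7]` stands on the left-hand side, with a double bond between C6 and N3, an acetyl group and a hydrogen on C6, a formal positive charge on N3 and a formal negative charge on O7. Its partner on the left-hand side is a terminal alkyne, C2 being the end carbon with the hydrogen and C5 the inner carbon of the triple bond. The right-hand side of each member is one molecule, with a five-membered ring of C6, N3, O7, C2 and C5. Note to self, the new bonds: C6-C5 forms and O7-C2 forms. Nothing comes apart completely: C6-N3 drops to a single bond, and C5-C2, triple on the left-hand side, drops to a double bond. The formal charges on N3 and O7 are gone on the right-hand side.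

The one changed group is the substituent on C5, and it sits directly on an atom whose bonds change, on both sides of the arrow. In the 4-pyridyl member it is a six-membered ring bonded to C5 through a ring carbon, with the ring nitrogen opposite that carbon. In the cyanomethyl member it is a methylene carbon on C5 that carries the cyano group.

Neither the level nor the medium changes: each number is a reaction energy at B3LYP-D3(BJ)/def2-SVP in the gas phase; two reaction energies within 1.0 kcal/mol of each other are too close to call; otherwise the more negative one is named as the lower; either member's reaction energy is a difference between the separate, relaxed molecules of the two sides: right-hand side less left-hand side; reactants and products keep the structures optimised at B3LYP-D3(BJ)/def2-SVP, where their harmonic frequencies are computed as well; in the zero-point-corrected energy each molecule's electronic energy is raised by the zero-point energy of its harmonic vibrations.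

The reaction energies in electronic energy are -49.3 kcal/mol (the 4-pyridyl member) and -50.7 kcal/mol (the cyanomethyl member); the two differ by 1.4 kcal/mol, with the cyanomethyl member the lower.

Taken in the zero-point-corrected energy, the reaction energy is -45.7 kcal/mol in the 4-pyridyl member's case and -47.1 kcal/mol in the cyanomethyl member's; the two differ by 1.4 kcal/mol, with the cyanomethyl member the lower.

Subtracting the 4-pyridyl member's reaction energy from the cyanomethyl member's gives the energy of a formal exchange: the cyanomethyl member's reaction forwards, the 4-pyridyl member's backwards.

The shifts from electronic energy to the zero-point-corrected energy are +3.6 kcal/mol (the 4-pyridyl member) and +3.6 kcal/mol (the cyanomethyl member); the difference is -1.4 kcal/mol both times: unchanged to the tenth.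

For this class the count runs over 301 pairs, which draw on 307 reactions: this change of the kind of energy shifts a reaction energy by 4.0 kcal/mol and the difference within a pair by 0.2 kcal/mol, median sizes; in eight pairs out of ten the difference changes by at most 0.4 kcal/mol; of 193 pairs with a lower member in electronic energy, that member is still the lower in the zero-point-corrected energy in 187, the other one in none, and the call is too close in 6; this pair was itself counted.

If a further pair from the class is to be judged, take the difference as it stands in electronic energy and use that value in the zero-point-corrected energy: eight pairs out of ten stay within 0.4 kcal/mol; the ranking is kept in 187 of 193 ranked pairs; one reaction energy alone shifts by 4.0 kcal/mol in the median, at least double the 0.2 kcal/mol of a difference; what is measured is the change of the kind of energy, not the error of the harmonic treatment.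

The rule holds exactly here: the difference is the same to the tenth at both settings; and the cyanomethyl member keeps the lower reaction energy from electronic energy to the zero-point-corrected energy.

How often such an estimate holds was counted on some computed cases of the class; for further cases it may hold less often.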